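A: The forecaster thought first of a shift with ring closure, seeing `[H]/N=C(/C)C(=O)/C(C)=N/[H]` beside `[H]/N=C(\C)[C@@]1(C)NC1=O`. With labels the step is `[H]/N=[C:6](\C)[C:1](=O)/[C:8](C)=[N:2]\[H]>>[H]/N=[C:6](\C)[C@@:8]1(C)[NH:2][C:1]1=O`.

B: What do the drawings themselves say?

A: In the reactant the carbonyl carbon C1 holds two imine carbons, C6 and C8. In the product C1, C8 and N2 make a ring of three atoms, and C6 sits on C8. So C1-C6 breaks, C8-C6 forms and C1-N2 forms. The double bond C8-N2 drops to a single bond. The four reacting atoms form a ring of four at the saddle point.

B: And how did the forecaster get from there to a position for the transition state?

A: The forecaster judged the open reactant to be stabilised by conjugation. It reasoned that the small ring with a carbonyl inside it should lie above the reactant in energy. The forecaster concluded that a transition state toward such a product should look like that product.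

B: Which meant what for the two carbon-carbon distances?

A: The forecaster pictured a bridged arrangement, with the migrating carbon held between its old and new partners. It expected the breaking bond to be stretched and the forming bond to be the shorter of the two.

B: And the height?

A: The forecaster argued that an imine carbon bearing a methyl group should migrate poorly compared with hydrogen. It thought that the carbonyl group would give the shift no help. The forecaster expected the climb to be costly on both counts.

B: Now the geometry from the calculation.

A: The saddle point shows C8-C6 at 1.99 Å and C1-N2 at 2.13 Å and C1-C6 at 2.16 Å at the transition state.

B: I would like bond orders too. What is meant by them?

A: Here by bond order is meant the Wiberg bond order in the IAO basis, by charge the IAO charge, at B3LYP-D3(BJ)/def2-SVP on the data set's geometries. The calculation gives a bond order of 0.23 for C1-C6 at the transition state and a bond order of 1.33 for C8-N2. For the two new bonds, the bond order of C8-C6 at the transition state, 0.40, is larger than that of C1-N2, 0.32.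

B: How far has each bond come?

A: For the breaking bond, C1-C6 has made 77% of its change in bond order at the transition state. For the forming ones, C8-C6 has made 40% of its change in bond order, and C1-N2 has made 24% of its change in bond order.

B: And as a whole?

A: Over all of them, on average the three forming and breaking bonds stand at 47% of their change in bond order. The calculation also gives a synchronicity of 0.68 at the transition state.

B: Where does the charge sit in the four-membered ring?

A: The calculation puts C1 with a charge of 0.44 e at the transition state and N2 with a charge of -0.58 e. The two imine carbons come out as C6 with a charge of 0.12 e and C8 with a charge of 0.15 e.

B: Then the energies. Under which convention?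

A: For what comes next, barriers are counted from the reactant as the data set optimised it on its own; unless something else is named they are given in electronic energy, in the gas phase, at B3LYP-D3/TZVP. The energies are the RGD1 data set's own, at B3LYP-D3/TZVP; the set assigned the saddle point to this reaction with a trained classifier and reports no path followed from it at a DFT level; bond orders and charges are ours, at B3LYP-D3(BJ)/def2-SVP on the data set's geometries.

B: The forward climb?

A: The calculation gives a barrier of 74.3 kcal/mol in electronic energy at B3LYP-D3/TZVP in the gas phase (above the reactant as the data set optimised it on its own).

B: And the two sides against each other?

A: The calculation gives a reaction energy of 15.6 kcal/mol in electronic energy at B3LYP-D3/TZVP in the gas phase (between the molecules of the two sides, each as the data set optimised it on its own). For the back reaction it gives a reverse barrier of 58.7 kcal/mol in electronic energy at B3LYP-D3/TZVP in the gas phase (above the product as the data set optimised it on its own).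

B: Guess by guess, then. The forming carbon-carbon bond?

A: On that distance, the blind forecast of 2.00 Å for C8-C6 at the transition state came out 0.01 Å too long, which counts as a hit.

B: The breaking one?

A: There the forecast of 2.10 Å for C1-C6 came out 0.06 Å too short, which counts as a hit.

B: The position of the saddle point?

A: On that item, the blind forecast that the transition state would be late does not hold: the transition state is central.

B: And the barrier?

A: On the height, the blind forecast of 55.0 kcal/mol for the barrier in electronic energy at B3LYP-D3/TZVP in the gas phase (above the reactant as the data set optimised it on its own) came out 19.3 kcal/mol too low.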